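`CC(C)(C)O/[C:2]([CH:1]=[CH2:4])=[CH:9]/[CH:5]=[CH:3]\[CH3:10]>>CC(C)(C)O[C:2](=[CH:1]/[CH3:4])/[CH:9]=[CH:5]\[CH:3]=[CH2:10]`

`N#Cc1ccc(/[C:2]([CH:1]=[CH2:4])=[CH:9]/[CH:5]=[CH:3]\[CH3:10])cc1>>N#Cc1ccc([C:2](=[CH:1]/[CH3:4])/[CH:9]=[CH:5]\[CH:3]=[CH2:10])cc1`

Each of the two reactions drawn here, read from left to right, is a [1,7]-sigmatropic hydrogen shift.

What stays the same in both reactions is a chain of seven carbons, read from one end as C4, C1, C2, C9, C5, C3, C10, with three double bonds drawn in alternation: C4 to C1, C2 to C9 and C5 to C3. Each starting molecule is a conjugated triene, with a methylene end at C4 and a methyl end at C10. In both the tert-butoxy member and the 4-cyanophenyl member, hydrogen H10 moves from the methyl end to the methylene end: H10-C10 breaks and H10-C4 forms. The double bonds shift along the chain. C10-C3 rises to a double bond, C3-C5 drops to a single bond, C5-C9 rises to a double bond, C9-C2 drops to a single bond, C2-C1 rises to a double bond and C1-C4 drops to a single bond.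

The one thing changed is the group on C2. The tert-butoxy member has a tert-butoxy group, joined to C2 through its oxygen; the 4-cyanophenyl member has a 4-cyanophenyl group, joined to C2 through a ring carbon. This group sits on neither C4 nor C10, nor on a neighbour of either: C1 lies between C2 and C4, and C9, C5 and C3 lie between C2 and C10. Each product is again a triene, now with a methyl end at C4 and a methylene end at C10, and the group stays on C2.

Each structure is the one optimised at B3LYP-D3(BJ)/def2-SVP, whatever the level of its energy; every barrier below is an electronic energy in the gas phase; which barrier is the lower is said only for gaps over 1.0 kcal/mol; for either member a barrier is the height above the reactant at its lowest located minimum.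

At B3LYP-D3(BJ)/def2-SVP the calculation gives 22.9 kcal/mol for the tert-butoxy member and 21.7 kcal/mol for the 4-cyanophenyl member: the two lie 1.2 kcal/mol apart, and the 4-cyanophenyl member has the lower barrier.

The tert-butoxy member comes to a barrier of 28.4 kcal/mol at ωB97M-V/def2-TZVP, the 4-cyanophenyl member to one of 27.7 kcal/mol: the two lie 0.7 kcal/mol apart, too close to call.

Going from B3LYP-D3(BJ)/def2-SVP to ωB97M-V/def2-TZVP, the barrier of the tert-butoxy member moves by +5.5 kcal/mol, that of the 4-cyanophenyl member by +6.0 kcal/mol; taken as the 4-cyanophenyl member's barrier less the tert-butoxy member's, the gap is -1.2 kcal/mol at B3LYP-D3(BJ)/def2-SVP and -0.7 kcal/mol at ωB97M-V/def2-TZVP, a move of 0.5 kcal/mol.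

Over 164 counted pairs, made of 66 reactions of this class, 6.2 kcal/mol is the median size of a barrier's move and 0.5 kcal/mol that of a gap's; eight of ten gaps move by 0.8 kcal/mol or less; 102 of the pairs have a gap that is called at B3LYP-D3(BJ)/def2-SVP: at ωB97M-V/def2-TZVP the order is kept in 79 of these, turned round in none and too close to call in 23; the count takes in this pair too.

Should a further pair of this class come up, carry the gap over from B3LYP-D3(BJ)/def2-SVP to ωB97M-V/def2-TZVP unchanged and allow 0.8 kcal/mol, which covers eight cases of ten; a single barrier is another matter: its median move, 6.2 kcal/mol, is at least twice the gap's, 0.5 kcal/mol; these numbers are on the change of level alone, not on how true either level is.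

Worked on this pair: a move of 0.5 kcal/mol, within the allowance of 0.8 kcal/mol; the pair's order, called at B3LYP-D3(BJ)/def2-SVP, comes too close to call at ωB97M-V/def2-TZVP.

How often such an estimate holds was counted on some computed cases of the class; for further cases it may hold less often.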